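`C[C:9](=O)[N:2](C)N[C:6](C)=[CH2:5]`

Start with the ring of four reacting atoms at the saddle point, C9, N2, C6 and C5, where every changing bond of this reaction lies: `C[C:9](=O)[N:2](C)N[C:6](C)=[CH2:5]>>C[C:9](=O)[CH2:5][C@:6]1(C)N[N:2]1C`. The class of this step gathers steps that start from one molecule, drawn from two public data sets and recomputed at one level, in each of which, as here, a carbon-carbon bond forms, a carbon-nitrogen bond forms, a carbon-nitrogen bond breaks and a carbon-carbon double bond becomes a single bond. Membership goes by the changing bonds and by which of them share an atom, not by what else the molecule bears; the largest member has 10 non-hydrogen atoms.

What do you have at the start? One open chain with two nitrogens joined to each other. At one end stands C6, which carries a methyl group and is double-bonded to the terminal methylene carbon C5. C6 is also bonded to the unlabelled nitrogen, which carries one hydrogen and links C6 to N2. N2 carries a methyl group and an acetyl group, and C9 is the carbonyl carbon of that acetyl group, with its oxygen and its own methyl group. Which bonds change? N2-C9 breaks, and C9-C5 forms in the same step, at the methylene end. N2-C6 is the other new bond, and C6-C5 drops to a single bond. And what is new in the product? A three-membered ring of C6, N2 and the unlabelled nitrogen, with the methyl group on N2 and, on C6, its methyl group and a methylene arm, C5, that ends in the carbonyl carbon C9.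

In this class one molecule passes through the saddle point; level, geometries and harmonic frequencies: B3LYP-D3(BJ)/def2-SVP, gas phase; both barriers count from the minimum at the reactant end of the path. The energy that vibrations keep at absolute zero, the zero-point energy, differs between starting point and saddle point: that difference is added to the electronic barrier. This step's barrier: 75.1 kcal/mol in electronic energy, 73.3 kcal/mol with zero-point energy; the correction is -1.8 kcal/mol. In the 180 steps counted for this class the median correction is -2.0 kcal/mol, four in five from -3.8 kcal/mol to -1.2 kcal/mol; this step's correction lies inside that range. With 2.0 kcal/mol taken off, the electronic barrier met the barrier with zero-point energy within 1.8 kcal/mol in at least four of five counted steps; the same serves for a further step of the class. On this step the rule predicts 73.1 kcal/mol, the calculation finds 73.3 kcal/mol, 0.2 kcal/mol away, inside the margin.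

How often such an estimate holds was counted on some computed cases of the class; for further cases it may hold less often.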